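Exam question: for the step `O=c1o[cH:8][cH:7][cH:4][cH:1]1.C[C:9](Cl)=[CH2:2]>>C[C@:9]1(Cl)[C@@H:8]2OC(=O)[C@@H:1]([CH:4]=[CH:7]2)[CH2:2]1`, which bonds have to change, and how high is its barrier at each level of theory?

Two bonds have to be made, C1-C2 and C8-C9. No pair of bonded atoms comes apart. In the drawing, C1-C4, C7-C8 and C2-C9 each drop to a single bond, and C4-C7 rises to a double bond. The pyrone holds C1, C4, C7 and C8 in a row, with C1 next to the carbonyl carbon and C8 next to the ring oxygen. In the alkene, C9 carries the chlorine and the methyl group, and C2 is the methylene end. The new bonds close a ring of six carbons, C1, C2, C9, C8, C7 and C4, while the carbonyl carbon and the ring oxygen bridge C1 and C8 in the product.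

As drawn, from left to right, this step is a Diels-Alder reaction of a 2-pyrone with an alkene.

The saddle point and the minima on both sides were optimised at B3LYP-D3(BJ)/def2-SVP, and every other level is a single point on those geometries. What does the barrier come to at the geometry's own level? What does each other level do to that barrier? What energy separates the two sides of the reaction?

Unless the sentence names something else, read every energy as electronic energy at B3LYP-D3(BJ)/def2-SVP in the gas phase and every barrier as measured from the separated molecules.

Start with the dispersion term: at B3LYP-D3(BJ)/def2-SVP, in electronic energy, the D3(BJ) dispersion term lowers the barrier, counted from the separated molecules, by 10.9 kcal/mol. The next level keeps the name of the first functional and carries another basis set: set against B3LYP-D3(BJ)/def2-SVP, B3LYP-D3(BJ)/6-31G(d)//B3LYP-D3(BJ)/def2-SVP moves the barrier, counted from the separated molecules, by 0.1 kcal/mol: the two values count as about the same; both barriers are in electronic energy in the gas phase. Three levels remain, each with a functional and a basis set of its own. Of these, the first comes out like this: set against B3LYP-D3(BJ)/def2-SVP, M06-2X/def2-TZVP//B3LYP-D3(BJ)/def2-SVP raises the barrier, counted from the separated molecules, by 4.6 kcal/mol; both barriers are in electronic energy in the gas phase. Next, set against B3LYP-D3(BJ)/def2-SVP, ωB97M-V/def2-TZVP//B3LYP-D3(BJ)/def2-SVP raises the barrier, counted from the separated molecules, by 4.7 kcal/mol; both barriers are in electronic energy in the gas phase. Last of the three, set against B3LYP-D3(BJ)/def2-SVP, ωB97X-D/def2-TZVP//B3LYP-D3(BJ)/def2-SVP raises the barrier, counted from the separated molecules, by 8.0 kcal/mol; both barriers are in electronic energy in the gas phase.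

How high, then, is the barrier itself at each of these levels? In the calculation, the barrier in electronic energy above the separated molecules in the gas phase, always with the saddle point and the minima on both sides as optimised at B3LYP-D3(BJ)/def2-SVP, comes to 18.7 kcal/mol at B3LYP-D3(BJ)/def2-SVP, 29.6 kcal/mol at B3LYP/def2-SVP, 18.8 kcal/mol at B3LYP-D3(BJ)/6-31G(d), 23.3 kcal/mol at M06-2X/def2-TZVP, 23.4 kcal/mol at ωB97M-V/def2-TZVP and 26.7 kcal/mol at ωB97X-D/def2-TZVP.

Now the two ends of the step, the separate reactants and the bicyclic product. The geometry's own level comes with a reaction energy that comes to -25.4 kcal/mol between the separate, relaxed molecules of the two sides, in electronic energy at B3LYP-D3(BJ)/def2-SVP in the gas phase. Beside it stands a reaction energy that comes to -15.7 kcal/mol between the separate, relaxed molecules of the two sides, in electronic energy at B3LYP/def2-SVP//B3LYP-D3(BJ)/def2-SVP in the gas phase. Next comes a reaction energy that comes to -25.6 kcal/mol between the separate, relaxed molecules of the two sides, in electronic energy at B3LYP-D3(BJ)/6-31G(d)//B3LYP-D3(BJ)/def2-SVP in the gas phase. The calculation then arrives at a reaction energy that comes to -26.1 kcal/mol between the separate, relaxed molecules of the two sides, in electronic energy at M06-2X/def2-TZVP//B3LYP-D3(BJ)/def2-SVP in the gas phase. After that stands a reaction energy that comes to -29.9 kcal/mol between the separate, relaxed molecules of the two sides, in electronic energy at ωB97M-V/def2-TZVP//B3LYP-D3(BJ)/def2-SVP in the gas phase. The row closes with a reaction energy that comes to -25.7 kcal/mol between the separate, relaxed molecules of the two sides, in electronic energy at ωB97X-D/def2-TZVP//B3LYP-D3(BJ)/def2-SVP in the gas phase.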